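Which groups sit on the reacting atoms of `C[C:2](C)([S@@+:4](c1ccco1)[CH2-:9])[CH3:5]>>c1coc([S:4][CH3:9])c1.C[C:2](C)=[CH2:5]`? In the reactant `[CH2-:9][S@+:4](c1ccco1)[C:2](C)(C)[CH3:5]`, sulfur S4 carries a formal positive charge and three carbon substituents: a furan ring, joined through the ring carbon next to the ring oxygen; the methylene carbon C9, with a formal negative charge; and C2, the quaternary carbon of a tert-butyl group. Besides S4, C2 bears two methyl groups and C5, a third methyl carbon, and H5 is one of the three hydrogens on C5.

As drawn, from left to right, this step is an alpha',beta elimination of a free sulfonium ylide over five centres, the ylide carbon taking the beta hydrogen, giving an alkene and a sulfide.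

Which bonds change? One bond forms and two break. The H5-C9 bond forms, the H5-C5 bond breaks, and the C2-S4 bond breaks in the same step.

How are the reacting atoms linked in the reactant? C9 and C2 both stand on S4, C5 stands on C2, and H5 stands on C5. Along the drawn bonds, the chain of five atoms runs C9, S4, C2, C5, H5.

What is new in the products? C5-C2 rises to a double bond in the alkene `[CH2:5]=[C:2](C)C`, where C2 bears two methyl groups and C5 two hydrogens. In the sulfide `[CH3:9][S:4]c1ccco1`, C9 is a methyl group that holds the former H5, and S4, bonded to this methyl group and the furan ring, carries no formal charge.

One level throughout, B3LYP-D3(BJ)/def2-SVP, geometries and harmonic frequencies included; 298.15 K, an ideal gas at 1 atm; in this class one molecule passes through the saddle point; each barrier is taken from the reactant at its lowest located minimum.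

A Gibbs free energy of activation adds to the electronic barrier the changes in zero-point energy, thermal enthalpy and, times minus the temperature, entropy.

This step's barrier is 9.3 kcal/mol in electronic energy and 7.1 kcal/mol in free energy: a correction of -2.2 kcal/mol.

With 62 of the class's steps counted the median correction is -1.9 kcal/mol; four in five range from -2.4 kcal/mol to -1.3 kcal/mol; the step told here lies inside that range.

On a further step of the class take 1.9 kcal/mol off the electronic barrier and keep a margin of 0.6 kcal/mol: that held in at least four of five counted steps.

What the median correction gives here, 7.4 kcal/mol, misses the computed 7.1 kcal/mol by 0.3 kcal/mol: inside the margin. On the same geometries the more reliable ωB97M-V/def2-TZVP gives this step an electronic barrier of 19.0 kcal/mol.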